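What does it cost to hand one hydrogen atom from one molecule to the other on our board? Let us write the step down: `Clc1cc(cc(c1/N=c1\o[c:9]2[CH2:4]C(CC(=O)[c:2]2s1)(C)C)Cl)Cl.c1cc2C([N:7]([O:6])C(c2cc1)=O)=O>>c1c(c(/N=c2\o[c:9]3[c:2](C(CC(C)(C)[CH:4]3)=O)s2)c(cc1Cl)Cl)Cl.c1c2C([N:7]([OH:6])C(=O)c2ccc1)=O`.

The drawing shows a hydrogen atom transfer to the phthalimide N-oxyl radical.

Let us read the drawing slowly. The substrate has a five-membered ring holding sulfur and oxygen, fused to a six-membered carbon ring. C2 carries the ring sulfur and the ketone carbonyl carbon, while C9 carries the ring oxygen. C4 is a methylene carbon, joined to C9 and to the carbon bearing the two methyl groups. In the phthalimide oxyl, O6 stands on N7, and N7 is bonded to two carbonyl carbons.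

As drawn, C4-H4 breaks and H4-O6 forms. The product drawing shows a radical centre on C4, beside C9, and C9 is doubly bonded to C2. On the other side, O6 carries the former H4 in the product.

That gives us our questions. How long are the two bonds to H4 in the transition state? What happens to the lengths of C9-C4 and C2-C9 in the substrate's framework? What happens to N7-O6 on the oxyl side? And how high does the barrier lie?

For reference, the calculation shows C4-H4 measuring 1.09 Å at the reactant end and H4-O6 measuring 0.97 Å at the path's product end. What do these two bonds look like at the transition state? Here we find an H4-O6 distance of 1.24 Å and C4-H4 at 1.29 Å at the saddle point.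

Now we turn to the framework next to C4. The optimised structures have C9-C4 at 1.48 Å at the path's reactant end, C9-C4 measuring 1.43 Å in the transition state and C9-C4 measuring 1.35 Å at the path's end. Within the ring, we see C2-C9 measuring 1.33 Å at the path's start, C2-C9 measuring 1.35 Å in the transition state and C2-C9 measuring 1.40 Å in the path's last minimum. On the oxyl side, we have N7-O6 measuring 1.25 Å at the path's start, N7-O6 measuring 1.32 Å in the transition structure and N7-O6 measuring 1.37 Å at the path's end.

We can now come back to the cost. For the energies, counting starts at the complex of the two partners, in gas-phase electronic energy. Behind both energies and geometries stands a neural network potential named OrbMol v2. The potential was fitted to ωB97M-V/def2-TZVPD. A small network trained on similar steps at the potential's target DFT level corrected each electronic energy. The hydrogen transfer comes out with a barrier of 23.6 kcal/mol. And where does the step finish? The calculation shows a 3.9 kcal/mol reaction energy from the first minimum to the last, with the products still together as one complex. Just one starting arrangement and conformer of the partners was followed. Zero-point energy is not part of the electronic energies, and a hydrogen moves in this step.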